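`N#C/[CH:7]=[CH:9]/[CH:1]=[CH2:8].CCOC(=O)[C:6]#[CH:3]`

The cyano group sits on C7, which is one end of the chain of four carbons in `N#C/[CH:7]=[CH:9]/[CH:1]=[CH2:8]`. Next to it stands C9, then C1, and the chain closes at C8, a methylene end. In `CCOC(=O)[C:6]#[CH:3]` the ester group sits on C6, one carbon of the triple bond, and its partner C3 carries hydrogen. The reaction as drawn is `N#C/[CH:7]=[CH:9]/[CH:1]=[CH2:8].CCOC(=O)[C:6]#[CH:3]>>CCOC(=O)[C:6]1=[CH:3][CH2:8][CH:1]=[CH:9][C@H:7]1C#N`.

Which bonds change? Two bonds form: C8-C3 joins the methylene end to the hydrogen-bearing alkyne carbon, and C7-C6 joins the carbon with the cyano group to the carbon with the ester group. C1-C9 rises to a double bond, C8-C1 and C9-C7 each drop to a single bond, and C3-C6, drawn triple on the left, stands double on the right. The product holds a ring of six carbons. The step drawn here, read from left to right, is a Diels-Alder reaction with an alkyne as the dienophile. Turning an acyl group about its bond to the alkyne carbon can give more than one saddle point, and only one of them is given here, so its barrier is not shown to be the lowest; in a check of twelve reactions of ester and ketone alkynes (b3lyp-d3bj with def2-svp, three starts each, one group turned) two or three were found, the next about as high as the lowest on ten.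

Where does the geometry come from? The saddle point and the minima on both sides were optimised at B3LYP-D3(BJ)/def2-SVP in the gas phase, and every other level here is a single point on those geometries. At the saddle point the reacting atoms form a ring of six atoms. How high is the barrier there, and what does each other level do to that number? From here on, unless something else is named, an energy here is an electronic energy at B3LYP-D3(BJ)/def2-SVP in the gas phase and a barrier is counted from the separated molecules.

What happens when the basis set changes and the functional stays? Set against B3LYP-D3(BJ)/def2-SVP, B3LYP-D3(BJ)/6-31G(d)//B3LYP-D3(BJ)/def2-SVP moves the barrier, counted from the separated molecules, by 1.0 kcal/mol: the two values count as about the same; both barriers are in electronic energy in the gas phase.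

Now a second functional, on the basis set of the geometry's own level. Set against B3LYP-D3(BJ)/def2-SVP, PBE0-D3(BJ)/def2-SVP//B3LYP-D3(BJ)/def2-SVP lowers the barrier, counted from the separated molecules, by 1.4 kcal/mol; both barriers are in electronic energy in the gas phase. The same functional with another basis set comes next. Set against B3LYP-D3(BJ)/def2-SVP, PBE0-D3(BJ)/def2-TZVP//B3LYP-D3(BJ)/def2-SVP moves the barrier, counted from the separated molecules, by 0.8 kcal/mol: the two values count as about the same; both barriers are in electronic energy in the gas phase.

A third functional closes the round, in two basis sets. Set against B3LYP-D3(BJ)/def2-SVP, ωB97X-D/6-311+G(d,p)//B3LYP-D3(BJ)/def2-SVP raises the barrier, counted from the separated molecules, by 6.6 kcal/mol; both barriers are in electronic energy in the gas phase. The second of the pair remains. Set against B3LYP-D3(BJ)/def2-SVP, ωB97X-D/def2-TZVP//B3LYP-D3(BJ)/def2-SVP raises the barrier, counted from the separated molecules, by 7.5 kcal/mol; both barriers are in electronic energy in the gas phase.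

And the barriers themselves? In the same order of levels, the barrier in electronic energy above the separated molecules in the gas phase, always with the saddle point and the minima on both sides as optimised at B3LYP-D3(BJ)/def2-SVP, comes to 11.6 kcal/mol at B3LYP-D3(BJ)/def2-SVP, 10.6 kcal/mol at B3LYP-D3(BJ)/6-31G(d), 10.2 kcal/mol at PBE0-D3(BJ)/def2-SVP, 12.4 kcal/mol at PBE0-D3(BJ)/def2-TZVP, 18.2 kcal/mol at ωB97X-D/6-311+G(d,p) and 19.1 kcal/mol at ωB97X-D/def2-TZVP.

How far apart do the two sides of the reaction lie? The geometry's own level has a -67.8 kcal/mol reaction energy at B3LYP-D3(BJ)/def2-SVP in the gas phase, in electronic energy, between the separate, relaxed molecules of the two sides. Beside it stand a -67.5 kcal/mol reaction energy at B3LYP-D3(BJ)/6-31G(d)//B3LYP-D3(BJ)/def2-SVP in the gas phase, in electronic energy, between the separate, relaxed molecules of the two sides and a -78.2 kcal/mol reaction energy at PBE0-D3(BJ)/def2-SVP//B3LYP-D3(BJ)/def2-SVP in the gas phase, in electronic energy, between the separate, relaxed molecules of the two sides. Then come a -70.7 kcal/mol reaction energy at PBE0-D3(BJ)/def2-TZVP//B3LYP-D3(BJ)/def2-SVP in the gas phase, in electronic energy, between the separate, relaxed molecules of the two sides and a -67.3 kcal/mol reaction energy at ωB97X-D/6-311+G(d,p)//B3LYP-D3(BJ)/def2-SVP in the gas phase, in electronic energy, between the separate, relaxed molecules of the two sides. Closing the round stands a -66.0 kcal/mol reaction energy at ωB97X-D/def2-TZVP//B3LYP-D3(BJ)/def2-SVP in the gas phase, in electronic energy, between the separate, relaxed molecules of the two sides.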